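`C[S@:3]([CH2:7][C:2](C=O)=[CH2:9])=[O:1]>>C[S:3][O:1][CH2:9][C:2](C=O)=[CH2:7]`

`C[S@:3]([CH2:7][C:2](c1cccc(C#N)c1)=[CH2:9])=[O:1]>>C[S:3][O:1][CH2:9][C:2](c1cccc(C#N)c1)=[CH2:7]`

Each of the two reactions drawn here, read from left to right, is a [2,3]-sigmatropic rearrangement of an allylic sulfoxide or selenoxide (the Mislow-Evans type).

In the formyl member and the 3-cyanophenyl member alike, the reacting atoms are the same five: O1, S3, C7, C2 and C9. Each reactant is an allylic methyl sulfoxide. S3 carries a methyl group, a double bond to O1 and a single bond to C7; C7 is a methylene carbon joined to C2, and C2 is joined by a double bond to the methylene end C9. In both reactions, C9-O1 forms and C7-S3 breaks. Along the chain, C2-C7 rises to a double bond, C9-C2 drops to a single bond and S3-O1 drops to a single bond. The one group that differs stands on C2. In the formyl member it is a formyl group, its carbon bonded directly to C2; in the 3-cyanophenyl member it is a benzene ring bonded to C2 through one ring carbon, with a cyano group at the meta position of that ring. No bond to C2 is made or broken as drawn, and C2 is bonded to both C7 and C9. Each product is an allylic sulfenate ester: S3 holds the methyl group and a single bond to O1, O1 is bonded to C9, and C7 is the methylene end of the double bond, with the formyl or 3-cyanophenyl group still on C2.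

Electronic energy and the level B3LYP-D3(BJ)/def2-SVP hold for every barrier here; a gap is called only where it is larger than 1.0 kcal/mol; each structure is the one optimised in the gas phase, and the solvent model is laid on it by a single point; for either member a barrier is the height above the reactant at its lowest located minimum.

In the gas phase, the formyl member has a barrier of 13.2 kcal/mol and the 3-cyanophenyl member one of 11.8 kcal/mol; between the two lies a gap of 1.4 kcal/mol, the 3-cyanophenyl member being the lower.

The formyl member's barrier stands at 14.2 kcal/mol and the 3-cyanophenyl member's at 13.6 kcal/mol in a conductor-like polarizable continuum model of toluene; the gap, 0.6 kcal/mol, is too close to call.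

The change from the gas phase to the conductor-like model of toluene moves the formyl member's barrier by +1.0 kcal/mol and the 3-cyanophenyl member's by +1.8 kcal/mol; the gap between the two, counted as the 3-cyanophenyl member's barrier less the formyl member's, changes from -1.4 kcal/mol to -0.6 kcal/mol, by 0.8 kcal/mol.

Over 156 counted pairs, made of 125 reactions of this class, a barrier's move has a median size of 1.5 kcal/mol, a gap's move one of 0.2 kcal/mol, and eight of ten gaps move by no more than 0.6 kcal/mol; where the gap is called in the gas phase, in 86 pairs, the order holds in the conductor-like model of toluene in 77, turns in none and is too close to call in 9; the count holds this pair too.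

When a further pair of the class is taken up, the gap in the conductor-like model of toluene is estimated as the gap in the gas phase, plus or minus 0.6 kcal/mol in eight cases of ten; against a gap's 0.2 kcal/mol, a barrier's own median move is 1.5 kcal/mol: twice as much or more; these numbers leave aside how near the continuum model comes to the truth.

Here the gap moves by 0.8 kcal/mol and so lies beyond the 0.6 kcal/mol that eight of ten keep; the pair's order, called in the gas phase, comes too close to call in the conductor-like model of toluene.

How often such an estimate holds was counted on some computed cases of the class; for further cases it may hold less often.

Oxidised sulfur needs a larger basis than def2-SVP. The gas-phase barriers are better taken from ωB97M-V/def2-TZVP, which on the same geometries gives 24.2 kcal/mol for the formyl member and 24.3 kcal/mol for the 3-cyanophenyl member. By those values the two barriers are too close to rank.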